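Notes to self on this pair, starting from the drawing. The dipole `CC(=O)[N-:9][N+:2](C)=[CH2:7]` has two quite different ends. C7 is a methylene carbon, double-bonded to N2, and N2 carries a methyl group and the formal plus charge. N9, the other end, is bonded to N2, carries the formal minus charge and bears an acetyl group. The alkyne `c1csc([C:6]#[CH:4])c1` has C4 as its terminal carbon, with a hydrogen on it, and C6 as its internal carbon, with the thiophene ring attached.

Both products are five-membered rings holding two nitrogens and three carbons. The fork is about which alkyne carbon goes to which end of the dipole. On the substituted carbon at carbon path, `CC(=O)[N-:9][N+:2](C)=[CH2:7].c1csc([C:6]#[CH:4])c1>>CC(=O)[N:9]1[N:2](C)[CH2:7][C:6](c2cccs2)=[CH:4]1`, C7-C6 forms and N9-C4 forms. In that product, `CC(=O)[N:9]1[CH:4]=[C:6](c2cccs2)[CH2:7][N:2]1C`, the carbon with the thiophene ring is bonded to C7. On the substituted carbon at nitrogen path, `CC(=O)[N-:9][N+:2](C)=[CH2:7].c1csc([C:6]#[CH:4])c1>>CC(=O)[N:9]1[N:2](C)[CH2:7][CH:4]=[C:6]1c1cccs1`, C7-C4 forms and N9-C6 forms. In that product, `CC(=O)[N:9]1[C:6](c2cccs2)=[CH:4][CH2:7][N:2]1C`, the carbon with the thiophene ring is bonded to N9. On both paths C7-N2 drops to a single bond, and the triple bond between C4 and C6 ends as a double bond.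

The forecaster reasoned that the acetyl group would pull electron density out of N9. It reasoned, mistakenly, that C7 would then be the nucleophilic end of the dipole; in an azomethine imine that end is the terminal nitrogen, here N9. The forecaster thought that the thiophene ring should delocalize any charge developing at C6. The forecaster argued that C7 should bond to C4 and that N9 should close onto C6. The opposite pairing was expected to put developing charge on the unstabilized terminal carbon. The forecaster expected that the substituted carbon at nitrogen path would have the lower barrier.

Energies are given in electronic energy at ωB97M-V/def2-TZVP//B3LYP-D3(BJ)/def2-SVP in the gas phase, unless something else is named, and a barrier is counted from the separated molecules. On the barriers, the blind forecast that the substituted carbon at nitrogen path would have the lower barrier does not hold: the barrier in electronic energy above the separated molecules at ωB97M-V/def2-TZVP//B3LYP-D3(BJ)/def2-SVP in the gas phase on the substituted carbon at carbon path, 13.0 kcal/mol, and that on the substituted carbon at nitrogen path, 12.4 kcal/mol, are about the same.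

Now the saddle points themselves, where the bond orders are of Wiberg's kind, in the IAO basis, at B3LYP-D3(BJ)/def2-SVP. For the pairing of C7 with C6, the optimised structure has C7-C6 at 2.41 Å and N9-C4 at 2.19 Å at the transition state of the substituted carbon at carbon path. N9-C4 and C7-C6 are about equally far along at the transition state of the substituted carbon at carbon path. For the pairing of C7 with C4, the calculation has C7-C4 at 2.15 Å and N9-C6 at 2.62 Å at the transition state of the substituted carbon at nitrogen path. C7-C4 is further along than N9-C6 at the transition state of the substituted carbon at nitrogen path.

Setting the two paths side by side, the barrier in electronic energy above the separated molecules at ωB97M-V/def2-TZVP//B3LYP-D3(BJ)/def2-SVP in the gas phase of the substituted carbon at nitrogen path and that of the substituted carbon at carbon path lie 0.6 kcal/mol apart, which counts as about the same. The substituted carbon at nitrogen path and the substituted carbon at carbon path lie too close to name a winner.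

What sets the two saddle points apart? How evenly the two new bonds are made is one question, and here the synchronicity at the transition state of the substituted carbon at carbon path, 0.99, is larger than that at the transition state of the substituted carbon at nitrogen path, 0.57. How far they have come overall is another: the mean share of their change in bond order that the two forming bonds have made at the transition state of the substituted carbon at carbon path, 24%, and that at the transition state of the substituted carbon at nitrogen path, 23%, are about the same. As for the place on the reaction coordinate, the transition state is early in both paths.

The two products differ in where the thiophene ring stands, and for them the reaction energy in electronic energy between the separate, relaxed molecules of the two sides at ωB97M-V/def2-TZVP//B3LYP-D3(BJ)/def2-SVP in the gas phase on the substituted carbon at nitrogen path, -61.3 kcal/mol, is higher than that on the substituted carbon at carbon path, -64.6 kcal/mol. To close, the pair of barriers once again: the barrier in electronic energy above the separated molecules at B3LYP-D3(BJ)/def2-SVP in the gas phase on the substituted carbon at carbon path, 7.5 kcal/mol, is higher than that on the substituted carbon at nitrogen path, 5.5 kcal/mol.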